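Let us put up what the forecaster sees: `[C@@H]1(NC(=O)c2nc3c[c:5](ccn3c2)[Cl:4])[C@@H](C[C@@H](C(N(C)C)=O)CC1)NC(=O)c1sc2CN(CCc2n1)C.c1c[c:7](ccc1F)[O-:2]>>C(=O)(N[C@H]1[C@@H](NC(c2nc3c[c:5](ccn3c2)[O:2][c:7]2ccc(cc2)F)=O)CC[C@@H](C1)C(=O)N(C)C)c1nc2c(CN(CC2)C)s1.[Cl-:4]`. The change drawn is an attack by an anion at a halogen-bearing aromatic carbon.

The forecaster thought first of the attacked ring and judged it only weakly activated. The forecaster reasoned, mistakenly, that addition at C5 would push negative charge onto the two neighbouring ring carbons and onto the bridgehead nitrogen, whereas resonance carries the charge through one of those carbons to the non-bridgehead imidazole nitrogen. It argued that the bridgehead nitrogen would be a poor acceptor of charge. The carboxamide on the five-membered ring should help only remotely. The forecaster judged the phenoxide a well-stabilised nucleophile of low reactivity. It expected a single concerted step, since no strong acceptor could hold an addition intermediate. The forecaster pictured a puckered ring carbon at the transition state, with both bonds partial. It reasoned that a poorly stabilised ring would put the saddle point late on the oxygen side. The forecaster expected a fairly short carbon-oxygen distance and a moderate stretch of the carbon-chlorine bond. For the barrier, the forecaster assumed that the phenoxide oxygen would cling to the amide hydrogens in the reactants. It reasoned that these contacts would be largely given up as the charge spread into the ring, and it thought that this loss would raise the barrier further.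

We now leave the forecast and look at the board again. As drawn, C5-O2 forms and C5-Cl4 breaks.

We write one convention at the top: values are gas-phase free energy (298 K and 1 atm, low modes after Grimme), measured from the partners' complex. Energies and structures are those of OrbMol v2, which is a neural network potential.

Comparing the two sides of the step, we note a -12.7 kcal/mol reaction energy from start to end of the path, the products lying together as one complex. For the climb itself, the calculation shows a 17.9 kcal/mol barrier. The blind forecast of 29.0 kcal/mol for the barrier ended up 11.1 kcal/mol too high. Only one starting arrangement and conformer of the partners was followed.

Next we look at the bonds themselves, and the charges and the Wiberg bond orders are those of GFN2-xTB. For the new bond, we write C5-O2 at 1.37 Å in the path's last minimum next to C5-O2 at 1.72 Å at the transition state. The forecast of 1.85 Å for C5-O2 turned out 0.13 Å too long.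

The optimised saddle point shows C5-O2 with a bond order of 0.53, C7-O2 with a bond order of 1.14 and C5-Cl4 with a bond order of 0.89. The substrate has taken up electron density at the transition state, and the 4-fluorophenoxide has given up electron density at the saddle point.

That leaves the bond to chlorine, where we set C5-Cl4 at 1.74 Å at the reactant end of the path next to C5-Cl4 at 1.80 Å at the transition state. The guess of 2.15 Å for C5-Cl4 ended up 0.35 Å too long. The potential mimics ωB97M-V in def2-TZVPD. To match DFT on steps of this kind, the energy of the saddle point was lowered by three tenths of a kcal/mol.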